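`COC[C@H:4](C)[OH:6].COC[N:2]=[CH2:9]`

Notes to self on this step. C4 is the carbinol carbon: it carries a methyl group, a methoxymethyl group, O6 with its H6, and H4. In the partner, N2 carries a methoxymethyl group and is double-bonded to C9, a plain methylene end. As drawn: `COC[C@H:4](C)[OH:6].COC[N:2]=[CH2:9]>>COC[C:4](C)=[O:6].COC[NH:2][CH3:9]`. The step drawn here, read from left to right, is an uncatalysed transfer of two hydrogens from an alcohol to an imine.

Reading the drawing: two bonds form, H4-C9 and H6-N2, and two break, H4-C4 and O6-H6. H4 goes from carbon to carbon, and H6 goes from oxygen to nitrogen. C4-O6 rises to a double bond and C9-N2 drops to a single bond, so C4 ends up in a ketone and N2 in an amine.

From the structures alone, one would expect the two hydrogens to play different roles. The forecaster reasoned that H6 would be acidic and the lone pair on N2 basic, so that this proton transfer should cost little. The forecaster thought the transfer of H4 from C4 to C9 would be the costly part. It expected O6-H6 to change before H4-C4 along the path, since the hydride could move only once the framework had reorganised. The forecaster judged that the transition state would sit near the middle of the path, since the step should be roughly thermoneutral to mildly exothermic. The forecaster concluded that the path would run in two stages, proton motion first and hydride motion second. The forecaster expected distortion of both partners to make the barrier high.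

Energies from here on: unless the sentence names something else, read every energy as electronic energy at B3LYP-D3(BJ)/def2-SVP in the gas phase and every barrier as measured from the complex of the two partners. By bond order is meant the Wiberg bond order in the IAO basis.

The atoms to watch are H4 and H6. The point at 23% of the stretch of the path in which the bonds change has an electronic energy at B3LYP-D3(BJ)/def2-SVP in the gas phase of 17.6 kcal/mol above the complex of the two partners, with 1.76 Å for H4-C9 (bond order 0.09), 1.59 Å for H6-N2 (0.18), 1.11 Å for H4-C4 (0.83), 1.00 Å for O6-H6 (0.70).

Where does the transition state lie? 49% of the stretch of the path in which the bonds change lies before the transition state. The blind forecast that the transition state would be central holds: the four forming and breaking bonds have made 45% of their change in bond order at the transition state, on average: by that measure (under 40% early, over 60% late) it is central; where it lies on the way, in per cent of the stretch, is another measure.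

As for the height of the pass, the calculation gives a barrier that comes to 34.6 kcal/mol in electronic energy above the complex of the two partners at ωB97M-V/def2-TZVP//B3LYP-D3(BJ)/def2-SVP in the gas phase. The profile along this path has a barrier that comes to 27.8 kcal/mol in electronic energy above the complex of the two partners at B3LYP-D3(BJ)/def2-SVP in the gas phase. The blind forecast of 31.0 kcal/mol for the barrier in electronic energy above the complex of the two partners at B3LYP-D3(BJ)/def2-SVP in the gas phase turned out 3.2 kcal/mol too high.

And do the bonds change together or one after the other? The blind forecast that the path would run in two stages does not hold: along the path the bonds change in one stage. For the two bonds that break, O6-H6 is half changed at 48% of the stretch of the path in which the bonds change, and H4-C4 is half changed at 56% of that stretch. The blind forecast that O6-H6 would change before H4-C4 along the path has the numbers leaning in its favour: they put O6-H6 ahead, though not by enough on every measure for a firm call.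

The bonds to look at now are H4-C4 and O6-H6. The point at 100% of the stretch of the path in which the bonds change has an electronic energy at B3LYP-D3(BJ)/def2-SVP in the gas phase of 0.8 kcal/mol below the complex of the two partners, with 1.11 Å for H4-C9 (bond order 0.90), 1.02 Å for H6-N2 (0.85), 1.96 Å for H4-C4 (0.04), 1.79 Å for O6-H6 (0.05).

The path goes on beyond the point at 100% of that stretch: the energy there is still 10.8 kcal/mol above the minimum at the product end of the path. The step comes with a -11.6 kcal/mol reaction energy in electronic energy between the minima at the two ends of the path at B3LYP-D3(BJ)/def2-SVP in the gas phase.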